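The reacting chain in `C[C:7](=[CH2:6])[C-:4](c1ccccc1Cl)[N+:2](C)=[CH2:5]>>C[C:7]1=[C:4](c2ccccc2Cl)[N:2](C)[CH2:5][CH2:6]1` runs through five atoms: C5, N2, C4, C7 and C6. N2 holds the formal positive charge, carries a methyl group and is doubly bonded to the methylene carbon C5. C4 holds the formal negative charge and carries a phenyl ring with a chlorine atom ortho to the point of attachment. C7, the neighbour of C4 on the other side, carries a second methyl group and is doubly bonded to the methylene carbon C6. Both ends of the chain are unsubstituted methylene carbons, and the groups sit on the three inner atoms. The drawn product `C[C:7]1=[C:4](c2ccccc2Cl)[N:2](C)[CH2:5][CH2:6]1` holds a five-membered ring with one nitrogen atom, and its formal charges are gone. The bond that forms is C5-C6. C4-C7 rises to a double bond. N2-C5 drops to a single bond. C7-C6 drops to a single bond. The step drawn here, read from left to right, is a 1,5-electrocyclisation of a C-vinyl azomethine ylide. The path has a single stage.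

Three things are open: the position of the transition state on the path, the height of the barrier, and the progress of C5-C6 at that point. The setting, unless another is named: electronic energy, B3LYP-D3(BJ)/def2-SVP, the gas phase, with a barrier measured from the minimum at the reactant end of the path. Bond orders are Wiberg bond orders in the IAO basis and charges are IAO charges. The path is now followed from the reactant end towards the product end.

Where does the transition state lie? The transition state is reached at 33% of the stretch of the path in which the bonds change. The atoms to look at there are C5 and C6. 33% of the way along the stretch of the path in which the bonds change, the electronic energy at B3LYP-D3(BJ)/def2-SVP in the gas phase lies 8.9 kcal/mol above the minimum at the reactant end of the path; C5-C6 measures 2.48 Å (bond order 0.41). How high is the barrier to closing C5-C6? The calculation gives a barrier of 8.9 kcal/mol in electronic energy above the minimum at the reactant end of the path at B3LYP-D3(BJ)/def2-SVP in the gas phase. A second level gives a barrier of 8.6 kcal/mol in electronic energy above the minimum at the reactant end of the path at ωB97M-V/def2-TZVP//B3LYP-D3(BJ)/def2-SVP in the gas phase. How far has the forming bond C5-C6 come at the transition state? Early or late is judged here by the bond order: the forming bond has come 30% of its way at the transition state (early under 40%, late over 60%), which makes it early; the place on the way, in per cent of the stretch, is a second measure. At which place in the stretch is C5-C6 half changed? C5-C6 is half changed at 48% of the stretch of the path in which the bonds change.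

The bond to look at next is again C5-C6. 99% of the way along the stretch of the path in which the bonds change, the electronic energy at B3LYP-D3(BJ)/def2-SVP in the gas phase lies 29.4 kcal/mol below the minimum at the reactant end of the path; C5-C6 measures 1.71 Å (bond order 0.96). The path goes on beyond the point at 99% of that stretch: the energy there is still 14.8 kcal/mol above the minimum at the product end of the path. The step has a reaction energy that comes to -44.2 kcal/mol in electronic energy between the minima at the two ends of the path at B3LYP-D3(BJ)/def2-SVP in the gas phase.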